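The structures as drawn show where the substituents stand. The reaction is `O=[N+]([O-])/[CH:6]=[CH:7]/[CH:2]=[CH2:5].C[C:9](C=O)=[CH2:1]>>C[C@:9]1(C=O)[CH2:5][CH:2]=[CH:7][C@@H:6]([N+](=O)[O-])[CH2:1]1`. In `O=[N+]([O-])/[CH:6]=[CH:7]/[CH:2]=[CH2:5]` a nitro group sits on C6, one end of a chain of four carbons, and the other end, C5, is a bare methylene. In `C[C:9](C=O)=[CH2:1]` C9 carries a methyl group and a formyl group, while C1 is a methylene end.

As drawn, from left to right, this step is a Diels-Alder reaction.

C5-C9 and C6-C1 are the two bonds that form. C2-C7 rises to a double bond, and C5-C2, C7-C6 and C9-C1 each drop to a single bond. In the transition state the reacting atoms form a ring of six atoms, and its shape is endo, with the formyl group s-cis to the C9-C1 double bond.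

The forecaster reasoned that both partners were electron-poor, with the nitro and formyl groups each pulling density out of their own partner. It reasoned that the frontier orbitals would be mismatched and that the new quaternary carbon at C9 should add a further cost. The forecaster reasoned that turning double bonds into new single bonds should release energy. It expected part of that gain to be lost with the conjugation of the nitro and formyl groups, and it thought the quaternary carbon should take back more.

What remains is the height of the climb. For what follows, the level is ωB97M-V/def2-TZVP//B3LYP-D3(BJ)/def2-SVP in the gas phase, the energies are given in electronic energy and a barrier is counted from the separated molecules, unless something else is named. The calculation arrives at a barrier that comes to 19.7 kcal/mol in electronic energy above the separated molecules at ωB97M-V/def2-TZVP//B3LYP-D3(BJ)/def2-SVP in the gas phase. The blind forecast of 23.0 kcal/mol for the barrier in electronic energy above the separated molecules at ωB97M-V/def2-TZVP//B3LYP-D3(BJ)/def2-SVP in the gas phase turned out 3.3 kcal/mol too high.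

The same saddle point can be quoted in other kinds of energy. Next comes a barrier that comes to 21.4 kcal/mol in electronic energy with zero-point energy above the separated molecules at ωB97M-V/def2-TZVP//B3LYP-D3(BJ)/def2-SVP in the gas phase. Enthalpy brings a barrier that comes to 20.6 kcal/mol in enthalpy above the separated molecules at ωB97M-V/def2-TZVP//B3LYP-D3(BJ)/def2-SVP in the gas phase. The harmonic treatment yields a barrier that comes to 34.8 kcal/mol in free energy (harmonic, 1 atm) above the separated molecules at ωB97M-V/def2-TZVP//B3LYP-D3(BJ)/def2-SVP in the gas phase. Grimme's handling of the low modes gives a barrier that comes to 35.4 kcal/mol in free energy (low modes after Grimme, 1 atm) above the separated molecules at ωB97M-V/def2-TZVP//B3LYP-D3(BJ)/def2-SVP in the gas phase.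

The standard state of a free energy for dissolved species is the reference concentration at which each species is counted, here molar in place of a fixed gas pressure. On that footing the harmonic treatment yields a barrier that comes to 32.9 kcal/mol in free energy (harmonic, 1 M) above the separated molecules at ωB97M-V/def2-TZVP//B3LYP-D3(BJ)/def2-SVP in the gas phase. The low-mode treatment then stands at a barrier that comes to 33.5 kcal/mol in free energy (low modes after Grimme, 1 M) above the separated molecules at ωB97M-V/def2-TZVP//B3LYP-D3(BJ)/def2-SVP in the gas phase.

The count can also begin at the complex that the two partners form, the minimum at the reactant end of the path. From there the calculation shows a barrier that comes to 18.7 kcal/mol in electronic energy above the complex of the two partners at ωB97M-V/def2-TZVP//B3LYP-D3(BJ)/def2-SVP in the gas phase. The same starting point carries a barrier that comes to 22.8 kcal/mol in free energy (low modes after Grimme, 1 atm) above the complex of the two partners at ωB97M-V/def2-TZVP//B3LYP-D3(BJ)/def2-SVP in the gas phase.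

The two zeros can also be set side by side at the level of the geometries. The barrier in electronic energy at B3LYP-D3(BJ)/def2-SVP in the gas phase counted from the complex of the two partners and that counted from the separated molecules lie 0.6 kcal/mol apart, which counts as about the same. One caution: in a basis of this size each partner borrows the other's basis functions once the two are close, which lowers the complex and the transition state by a few kcal/mol against the separated molecules (basis-set superposition).

The path ends at the product. The step has a reaction energy that comes to -39.4 kcal/mol in electronic energy between the minima at the two ends of the path at ωB97M-V/def2-TZVP//B3LYP-D3(BJ)/def2-SVP in the gas phase. The geometry level returns a reaction energy that comes to -34.8 kcal/mol in electronic energy between the minima at the two ends of the path at B3LYP-D3(BJ)/def2-SVP in the gas phase. The separate molecules show a reaction energy that comes to -43.5 kcal/mol in electronic energy between the separate, relaxed molecules of the two sides at ωB97M-V/def2-TZVP//B3LYP-D3(BJ)/def2-SVP in the gas phase. As to the energy of the whole step, the blind forecast of -32.0 kcal/mol for the reaction energy in electronic energy between the separate, relaxed molecules of the two sides at ωB97M-V/def2-TZVP//B3LYP-D3(BJ)/def2-SVP in the gas phase turned out 11.5 kcal/mol too high.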